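We begin with what the forecaster had on its desk: the structures, the bonds that change, the level and the medium, and not one number from the calculation. So let us write the step on the board as it saw it: `CC/[CH:5]=[N+:2](/C)[CH2-:4].C[C:1](C(F)(F)F)=[CH2:7]>>CC[C@@H:5]1[N:2](C)[CH2:4][C@@:1](C)(C(F)(F)F)[CH2:7]1`. As drawn, from left to right, this step is a 1,3-dipolar cycloaddition of an azomethine ylide to an alkene. Partner A is `[CH2-:4]/[N+:2](C)=[CH:5]\CC`, which bears N2, C4 and C5, and partner B is `[CH2:7]=[C:1](C)C(F)(F)F`, which bears C1 and C7. Reading the drawing, C5 joins C7 and C4 joins C1, so a five-membered ring closes with N2 in it. C5 carries an ethyl group, C1 carries a methyl group and a trifluoromethyl group, and C7 is a methylene end.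

Now we follow the forecaster's thinking. The forecaster thought partner A a high-lying and very nucleophilic dipole with only an ethyl group on C5 to stabilise it. The forecaster reasoned that the trifluoromethyl group on C1 should lower the empty orbital of partner B. It concluded that so well matched a pair should meet a low barrier and release plenty of energy. It reasoned that the transition state should sit early with long forming bonds. The forecaster expected the two forming bonds to be unequal. The forecaster reasoned that the fully substituted C1 should be hard for C4 to reach and that C4-C1 should be the longer distance. It reasoned that the unsubstituted C7 should carry the larger lobe of the empty orbital and that C5 should reach it more closely.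

Now we turn to the saddle point. The optimised structure has a single imaginary frequency of 172i cm-1. In that structure the calculation places a C5-C7 distance of 2.50 Å at the transition state. The forecast of 2.20 Å for C5-C7 proved 0.30 Å too short. The partner bond on the board comes out as a C4-C1 distance of 2.64 Å. The forecast of 2.45 Å for C4-C1 proved 0.19 Å too short. The ring then closes with a C5-C7 distance of 1.55 Å at the product end of the path and a C4-C1 distance of 1.57 Å.

How high is the climb to that structure? Unless something else is named, an energy here is an electronic energy at ωB97M-V/def2-TZVP on geometries from B3LYP-D3(BJ)/def2-SVP in the gas phase and a barrier is counted from the separated molecules. Our first figure is a barrier of 2.2 kcal/mol in electronic energy above the complex of the two partners at ωB97M-V/def2-TZVP//B3LYP-D3(BJ)/def2-SVP in the gas phase. Beside it we write a barrier of -2.2 kcal/mol in electronic energy above the separated molecules at ωB97M-V/def2-TZVP//B3LYP-D3(BJ)/def2-SVP in the gas phase. The blind forecast of 9.0 kcal/mol for the barrier in electronic energy above the separated molecules at ωB97M-V/def2-TZVP//B3LYP-D3(BJ)/def2-SVP in the gas phase proved 11.2 kcal/mol too high. The separated molecules first bind to a complex that lies 4.4 kcal/mol below them; the saddle point lies above that complex and below the separated molecules: hence the minus sign. For the whole step we write down a reaction energy that comes to -74.9 kcal/mol in electronic energy between the separate, relaxed molecules of the two sides at ωB97M-V/def2-TZVP//B3LYP-D3(BJ)/def2-SVP in the gas phase.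

What do the partners pay to reach the saddle geometry? The calculation assigns an electronic distortion energy of partner A of 5.8 kcal/mol at B3LYP-D3(BJ)/def2-SVP in the gas phase and an electronic distortion energy of partner B of 5.2 kcal/mol at B3LYP-D3(BJ)/def2-SVP in the gas phase. Against that cost we set an electronic interaction energy of -17.6 kcal/mol between the two distorted partners at the transition state at B3LYP-D3(BJ)/def2-SVP in the gas phase. Turning to the frontier orbitals, the gap from the HOMO of partner B to the LUMO of partner A at B3LYP-D3(BJ)/def2-SVP, 7.9 eV, is larger than the gap from the HOMO of partner A to the LUMO of partner B at B3LYP-D3(BJ)/def2-SVP, 3.5 eV.

Next we want to look at the electrons and the bonds. For charge and bond character, charges are IAO charges and bond orders are Wiberg bond orders in the IAO basis, at B3LYP-D3(BJ)/def2-SVP. On the board we note that partner A has given up 0.17 e of charge at the transition state, and that partner B has taken up 0.17 e of charge at the transition state. The new bonds appear as C5-C7 with a bond order of 0.23 at the transition state and C4-C1 with a bond order of 0.17. The old bonds stand at C5-N2 with a bond order of 1.32, C4-N2 with a bond order of 1.36 and C7-C1 with a bond order of 1.66. How far have the new bonds come? C5-C7 has covered 18% of the way to its product bond order, and C4-C1 has covered 14% of the way to its product bond order. At the transition state, C5-C7 and C4-C1 are about equally far along. The two forming bonds have made 16% of their change in bond order on average at the transition state. The blind forecast that the transition state would be early holds: this is an early transition state.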